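`C(#Cc1ccc2c(n1)CCC[C:6]2=[O:7])c1ccccc1.[IrH+:5]<-1<-2<-3<-45(<-[NH:1](C)CC[O:3]5)<-[c]5([c]4(C)[c]1(C)[c-]2([c]35C)C)C`

The ketone you asked about, a phenylethynyl dihydroquinolinone, carries its carbonyl C6-O7 on a six-membered ring fused to the pyridine ring, and it stands apart from the iridium amino alkoxide hydride in the drawing: `C(#Cc1ccc2c(n1)CCC[C:6]2=[O:7])c1ccccc1.[IrH+:5]<-1<-2<-3<-45(<-[NH:1](C)CC[O:3]5)<-[c]5([c]4(C)[c]1(C)[c-]2([c]35C)C)C>>C(#Cc1ccc2c(n1)CCC[C@@H:6]2[OH:7])c1ccccc1.[Ir+:5]<-1<-2<-3<-45(<-[c]6([c]1(C)[c]2(C)[c-]4([c]63C)C)C)[N:1](CC[O:3]5)C`. The step is the reduction of a carbonyl group by an iridium hydride and the amine bound beside it. In the starting complex Ir5 holds pentamethylcyclopentadienyl and an amino alkoxide. Ir5 also carries H5, and N1 carries H1 and a methyl group, with a two-carbon chain joining N1 to O3. Both energies and geometries were obtained with OrbMol v2, which is a neural network potential. The two drawn molecules form a single complex at the start and at the end, and the whole is neutral, as the charges drawn on the metal and on its ring cancel. As drawn, C6-H5 and O7-H1 form while Ir5-H5 and N1-H1 break. The aromatic ring on C6 faces the ring ligand of Ir5, and the opposite arrangement was not computed.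

The forecaster was given the drawing, the kind of step, the method and a note on the starting form, but no number. The forecaster reasoned that the electron-rich ring ligand and the alkoxide made the hydride strongly hydridic, while coordination acidified the amine proton. It placed the ketone outside the coordination sphere, held by a hydrogen bond from H1 to O7, and pictured a concerted but asynchronous transfer, with the hydride leading and the proton following almost at once. It judged C6 a fairly good acceptor, tied to an electron-poor pyridine ring bearing the alkynyl group, and it counted on an attractive contact between the rings against only slight crowding from the methyl groups, which left it with a modest barrier. For the product it weighed nitrogen donation to iridium, the alcohol's hydrogen bond and the loss of the carbonyl pi bond (mistakenly, as that loss is itself a cost and the gain lies in the new carbon-hydrogen and oxygen-hydrogen bonds) against the cost of the metal-hydride and nitrogen-hydrogen bonds and of conjugation, and it saw a near-balanced, slightly uphill step. From that balance and the low barrier it judged the saddle point somewhat early to central, with the carbon-hydrogen distance still long and the metal-hydrogen distance only a little stretched.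

OrbMol v2 aims to copy ωB97M-V/def2-TZVPD, and a small network trained at this level on similar steps corrected its electronic energies. Electronic energies include no zero-point energy, and a hydrogen moves in this step. Numbers mean gas-phase electronic energy, counted from the starting minimum. The computation yields a climb of 20.3 kcal/mol to the saddle point. The barrier counts from a single conformer and arrangement of the partners, and a lower one may exist. On the barrier the forecaster said 9.0 kcal/mol, which is 11.3 kcal/mol too low. Counted from the start, the final form is 5.3 kcal/mol higher. The guess for end minus start, 2.0 kcal/mol, came out 3.3 kcal/mol too low.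

Now to the geometry. The hydride still bridges metal and carbon at the saddle point, nearer to carbon, while the proton is on the move. At the saddle point O7-C6 stands at 1.33 Å; it is 1.22 Å at the start and 1.41 Å at the end. The angle N1-H1-O7 measures 171° in the transition state. Ir5-N1 measures 2.10 Å at the transition state, against 2.15 Å at the start and 1.96 Å at the end, and Ir5-O3 moves from 2.08 Å through 2.00 Å in the transition state to 1.97 Å. Ir5-H5 is 1.59 Å at the start and 1.96 Å in the transition state. For Ir5-H5 at the transition state the guess was 1.71 Å, 0.25 Å too short. C6-H5 moves from 1.23 Å at the transition state to 1.10 Å at the end. On C6-H5 at the saddle the forecaster offered 1.55 Å, which is 0.32 Å too long. At the start N1-H1 is 1.02 Å, at the saddle point 1.14 Å. O7-H1 is 0.98 Å at the end. No length is given for O7-H1 in the transition structure, where the method is less sure.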